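In `[H]/N=[C:9](/C)[NH:2][C:3](O)=[O:8]>>[H]/N=[C:9](/C)[O:8]/[C:3](O)=[N:2]/[H]`, the bond to be made is C9-O8 and the bond to be broken is N2-C9. In this step a carbon-oxygen bond forms, a carbon-nitrogen bond breaks, a carbon-nitrogen single bond becomes a double bond and a carbon-oxygen double bond becomes a single bond; the steps of its class, steps that start from one molecule, taken from two public data sets and computed anew, all share this pattern of bonds between the same elements. The sorting looks at the changing bonds and at which of them share an atom, at nothing beyond in the molecule; the members hold up to 10 non-hydrogen atoms. The reactant is one open-chain molecule, a carbamic acid whose nitrogen carries an imine carbon. C9 bears a methyl group, a double bond to an imine nitrogen with its hydrogen, and a single bond to N2. N2 bears one hydrogen and links C9 to C3. C3 bears a hydroxyl group, a double bond to O8 and a single bond to N2. O8 is a terminal carbonyl oxygen. C9, N2, C3 and O8 make up a chain of four reacting atoms with C9 and O8 at its two ends, and at the saddle point they form a ring of four atoms. C9 exchanges N2 for O8 as its partner. In the product, O8 bridges C9 and C3 through two single bonds, N2-C3 rises to a double bond, C3-O8 drops to a single bond, and N2 stands at the end of the chain with its hydrogen as a new imine nitrogen. Counted from the minimum at the reactant end of the path: electronic energies, gas phase, geometries from B3LYP-D3(BJ)/def2-SVP throughout. 55.5 kcal/mol at B3LYP-D3(BJ)/def2-SVP, 54.4 kcal/mol at ωB97M-V/def2-TZVP: this step's barrier moves by -1.1 kcal/mol between the two. In its class, 122 steps computed alike, the same change comes to -1.3 kcal/mol in the median and to between -2.6 kcal/mol and +2.0 kcal/mol in eight of ten: this step lies inside that span. A median move of -1.3 kcal/mol is less than the scatter around it: the allowance counts for more than the median; for a next step computed alike expect the barrier at ωB97M-V/def2-TZVP within 3.3 kcal/mol of its barrier at B3LYP-D3(BJ)/def2-SVP plus the class's median: in the class itself that held for eight of ten or more of the steps. Left as it stands, this step's 55.5 kcal/mol at B3LYP-D3(BJ)/def2-SVP lies 1.1 kcal/mol from its barrier at ωB97M-V/def2-TZVP; the sum with the median, 54.2 kcal/mol, is 0.2 kcal/mol off, within the allowance. This step is one of the 122 steps counted.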